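`FC(F)[C:7]#[N+:4][S-:8].CCO[CH:2]=[C:9](C)C`

Bonds to make: C7-C2 and S8-C9. The step as drawn: `FC(F)[C:7]#[N+:4][S-:8].CCO[CH:2]=[C:9](C)C>>CCO[C@@H:2]1[C:7](C(F)F)=[N:4][S:8][C:9]1(C)C`.

The step drawn here, read from left to right, is a 1,3-dipolar cycloaddition of a nitrile sulfide to an alkene.

Left partner, `FC(F)[C:7]#[N+:4][S-:8]`: a chain of three atoms, C7, N4 and S8, with a formal plus on N4 and a formal minus on S8. N4 stands in the middle, bonded to C7 and S8 and to nothing else. C7 carries the difluoromethyl group, and S8 is the terminal atom. Right partner, `CCO[CH:2]=[C:9](C)C`: C2 and C9 are the two ends of a carbon-carbon double bond. C2 carries the ethoxy group through its oxygen, plus one hydrogen; C9 carries two methyl groups and no hydrogen.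

So C7, the carbon end of the chain, has to meet C2, the carbon with the ethoxy group, and S8, the sulfur end, has to meet C9, the carbon with the two methyl groups. Two bonds form, and the drawing shows no atom leaving either partner. C2-C9 drops to a single bond, and C7-N4 goes from triple as drawn to double as drawn.

Right-hand side, `CCO[C@@H:2]1[C:7](C(F)F)=[N:4][S:8][C:9]1(C)C`: the formal charges are gone. The ring of this molecule has five atoms: three carbons, one nitrogen, one sulfur. Walking round it from C2 one meets C7, N4, S8, C9 and then C2 again. C7 keeps the difluoromethyl group, C9 keeps both methyl groups, and C2 keeps its ethoxy group and its hydrogen.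

Conventions for the numbers: energies are given in electronic energy at B3LYP-D3(BJ)/def2-SVP in the gas phase, unless something else is named, and a barrier is counted from the complex of the two partners. Also, the bond orders are of Wiberg's kind, in the IAO basis.

How high does the path climb on the way to joining C7 to C2 and S8 to C9? The calculation finds a barrier in electronic energy above the complex of the two partners at B3LYP-D3(BJ)/def2-SVP in the gas phase that comes to 13.2 kcal/mol. Beside it stands a barrier in electronic energy above the complex of the two partners at ωB97M-V/def2-TZVP//B3LYP-D3(BJ)/def2-SVP in the gas phase that comes to 16.7 kcal/mol.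

Where does the transition state lie? The transition state lies at 26% of the stretch of the path in which the bonds change. Judged by how far the bond changes have come, the transition state is early. The path runs in one stage.

At that height on the climb, how far apart are C7 and C2, and S8 and C9? At 25% of the stretch of the path in which the bonds change the electronic energy at B3LYP-D3(BJ)/def2-SVP in the gas phase is 13.2 kcal/mol above the complex of the two partners, with C7-C2 at 2.22 Å (bond order 0.27), S8-C9 at 2.96 Å (0.18).

And on the other side of the barrier, where do C7-C2 and S8-C9 stand? At 76% of that stretch the energy is -14.8 kcal/mol, with C7-C2 at 1.57 Å (bond order 0.91), S8-C9 at 2.46 Å (0.70). The point at 76% of that stretch is not the path's end: its energy stands 23.8 kcal/mol above the minimum at the product end of the path. The step has a -38.6 kcal/mol reaction energy in electronic energy between the minima at the two ends of the path at B3LYP-D3(BJ)/def2-SVP in the gas phase. With the geometries unchanged, a better level, ωB97M-V/def2-TZVP, gives this step a reaction energy of -49.6 kcal/mol.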